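`Cl[C:4]1=[CH:9][CH:3]=[CH:8]C1.Fc1ccc([CH:5]=[O:7])cc1`

Let us put up the two bonds we have to make, C8-C5 and C4-O7, and write them on the reaction as drawn: `Cl[C:4]1=[CH:9][CH:3]=[CH:8]C1.Fc1ccc([CH:5]=[O:7])cc1>>Fc1ccc([C@H:5]2[C@H:8]3C[C@:4](Cl)([CH:9]=[CH:3]3)[O:7]2)cc1`. Look at the left side. We have a five-membered ring with chlorine on C4, the double bonds C4=C9 and C3=C8, and a methylene carbon linking C8 back to C4. Beside it stands the aldehyde, with C5 bonded to O7 and carrying the fluorinated benzene ring. Two bonds form, and nothing is drawn as breaking outright. The drawing does ask for a rearrangement, though. C3-C9 rises to a double bond. C8-C3 drops to a single bond, C9-C4 drops to a single bond, and C5-O7 drops to a single bond. At the transition state the reacting atoms form a ring of six atoms, and that transition state is exo.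

As drawn, from left to right, this step is a hetero-Diels-Alder reaction of a diene with a heterodienophile.

So how high is this saddle point? And when we say "the barrier", which number do we mean? We need a convention on the board: what follows is electronic energy at ωB97M-V/def2-TZVP on geometries from B3LYP-D3(BJ)/def2-SVP in the gas phase, with each barrier counted from the separated molecules, wherever nothing else is named. Our starting entry is a barrier that comes to 21.4 kcal/mol above the separated molecules, in electronic energy at ωB97M-V/def2-TZVP//B3LYP-D3(BJ)/def2-SVP in the gas phase.

Now we go from one kind of energy to the next. The second entry is a barrier that comes to 23.1 kcal/mol above the separated molecules, in electronic energy with zero-point energy at ωB97M-V/def2-TZVP//B3LYP-D3(BJ)/def2-SVP in the gas phase. The third entry is a barrier that comes to 22.3 kcal/mol above the separated molecules, in enthalpy at ωB97M-V/def2-TZVP//B3LYP-D3(BJ)/def2-SVP in the gas phase. The free energy of activation is the difference in Gibbs free energy between the saddle point and the separated reactants, each in its standard state. For this saddle point we write down a barrier that comes to 36.5 kcal/mol above the separated molecules, in free energy (harmonic, 1 atm) at ωB97M-V/def2-TZVP//B3LYP-D3(BJ)/def2-SVP in the gas phase. What happens when we treat the low modes another way? We then have a barrier that comes to 37.3 kcal/mol above the separated molecules, in free energy (low modes after Grimme, 1 atm) at ωB97M-V/def2-TZVP//B3LYP-D3(BJ)/def2-SVP in the gas phase. And what does the standard state do? Our board now carries a barrier that comes to 34.6 kcal/mol above the separated molecules, in free energy (harmonic, 1 M) at ωB97M-V/def2-TZVP//B3LYP-D3(BJ)/def2-SVP in the gas phase. Beside it we put a barrier that comes to 35.5 kcal/mol above the separated molecules, in free energy (low modes after Grimme, 1 M) at ωB97M-V/def2-TZVP//B3LYP-D3(BJ)/def2-SVP in the gas phase. Back at the level of the geometries, the barrier, counted from the separated molecules, rises by 14.1 kcal/mol when free energy (low modes after Grimme, 1 M) takes the place of electronic energy at B3LYP-D3(BJ)/def2-SVP in the gas phase.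

What do other levels of theory give for the same saddle point? On the geometries optimised at B3LYP-D3(BJ)/def2-SVP, the saddle point's and those of the minima on both sides, the barrier in electronic energy above the separated molecules in the gas phase comes to 18.8 kcal/mol at B3LYP-D3(BJ)/def2-SVP, 22.5 kcal/mol at B3LYP-D3(BJ)/def2-TZVP, 22.5 kcal/mol at ωB97X-D/6-311+G(d,p), 21.1 kcal/mol at ωB97X-D/def2-SVP and 21.4 kcal/mol at ωB97M-V/def2-TZVP. We take the shifts one line at a time. On the opening line, with B3LYP-D3(BJ)/def2-SVP as the reference, B3LYP-D3(BJ)/def2-TZVP//B3LYP-D3(BJ)/def2-SVP gives a barrier, counted from the separated molecules, that is 3.7 kcal/mol higher, in electronic energy in the gas phase. On the next line, with B3LYP-D3(BJ)/def2-SVP as the reference, ωB97X-D/6-311+G(d,p)//B3LYP-D3(BJ)/def2-SVP gives a barrier, counted from the separated molecules, that is 3.7 kcal/mol higher, in electronic energy in the gas phase. On the third line, with B3LYP-D3(BJ)/def2-SVP as the reference, ωB97X-D/def2-SVP//B3LYP-D3(BJ)/def2-SVP gives a barrier, counted from the separated molecules, that is 2.3 kcal/mol higher, in electronic energy in the gas phase.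

Where does the step lead? We write a reaction energy of 3.4 kcal/mol between the minima at the two ends of the path, in electronic energy at B3LYP-D3(BJ)/def2-SVP in the gas phase. We also write a reaction energy of -3.1 kcal/mol between the minima at the two ends of the path, in electronic energy at ωB97M-V/def2-TZVP//B3LYP-D3(BJ)/def2-SVP in the gas phase.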